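`C[C:1](C)=[CH2:9].O=[N+]([O-])c1cccc([C:10](=[O:5])[O:8][OH:2])c1>>C[C:1]1(C)[CH2:9][O:2]1.O=[N+]([O-])c1cccc([C:10]([OH:5])=[O:8])c1`

`C[C:1](C(F)(F)F)=[CH2:9].O=[N+]([O-])c1cccc([C:10](=[O:5])[O:8][OH:2])c1>>C[C@@:1]1(C(F)(F)F)[CH2:9][O:2]1.O=[N+]([O-])c1cccc([C:10]([OH:5])=[O:8])c1`

Each of the two reactions drawn here, read from left to right, is an epoxidation of an alkene by a peracid (the Prilezhaev reaction).

In both the methyl member and the trifluoromethyl member the oxidant is the same peracid: a benzene ring with a nitro group and, meta to it, a peroxycarboxylic acid group. In that group C10 carries the carbonyl oxygen O5 and the peroxide oxygen O8; O8 is joined to O2, and O2 carries H2. Each alkene has a terminal methylene carbon, C9, doubly bonded to C1, and C1 bears one methyl group in both members.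

The bond changes as drawn are the same in the two reactions. O2 passes from the peracid to the alkene: C9-O2 and C1-O2 form, and O2-O8 breaks. H2 passes to the carbonyl oxygen: O2-H2 breaks and H2-O5 forms. C9-C1 drops to a single bond, C10-O5 drops to a single bond, and O8-C10 rises to a double bond.

The second group on C1 is what differs: a methyl group in the methyl member, a trifluoromethyl group in the trifluoromethyl member. It sits directly on C1, an atom that gains a bond to O2, and its own atoms take part in none of the bond changes.

Each alkene becomes an epoxide, a three-membered ring of two carbons and one oxygen. In the methyl member's epoxide C1 carries two methyl groups; in the trifluoromethyl member's epoxide C1 carries one methyl and one trifluoromethyl group and is a stereocentre, drawn as one enantiomer. The peracid becomes meta-nitrobenzoic acid in both, with the former H2 on O5.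

One set of geometries, from the gas phase, serves both media; the kind of energy and the level stay the same throughout: electronic energy, at B3LYP-D3(BJ)/def2-SVP; two barriers that lie 1.0 kcal/mol or less apart count as too close to call; the zero of both barriers is the separated molecules.

In the gas phase the barrier is 8.0 kcal/mol for the methyl member and 13.6 kcal/mol for the trifluoromethyl member; the methyl member's is the lower by 5.6 kcal/mol.

The methyl member's barrier stands at 6.2 kcal/mol and the trifluoromethyl member's at 12.1 kcal/mol in a conductor-like polarizable continuum model of acetonitrile: the methyl member has the lower one, by 5.9 kcal/mol.

From the gas phase to the conductor-like model of acetonitrile the methyl member's barrier moves by -1.8 kcal/mol and the trifluoromethyl member's by -1.5 kcal/mol; with its sign, as the trifluoromethyl member's barrier less the methyl member's, the gap reads +5.6 kcal/mol and then +5.9 kcal/mol: a move of 0.3 kcal/mol.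

Across 539 counted pairs of 397 reactions in this class, the same change of medium moves a barrier by 1.7 kcal/mol in the median and a pair's gap by 0.5 kcal/mol, sizes without sign; eight of ten gaps move by 1.3 kcal/mol or less; among the 380 pairs with a called gap in the gas phase the order is the same in the conductor-like model of acetonitrile for 320, the other way round for 3 and too close to call for 57; this pair is among those counted.

Turning to a further pair of the class, take the gap in the gas phase as the estimate of the gap in the conductor-like model of acetonitrile, usually to within 1.3 kcal/mol; a barrier by itself moves by 1.7 kcal/mol in the median, at least twice as far as a gap (0.5 kcal/mol); the 1.3 kcal/mol comes from the spread of the gaps' moves and holds nothing of the error of the continuum model.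

This pair's own move of the gap, 0.3 kcal/mol, lies within the 1.3 kcal/mol of eight in ten; and the order stands: the lower barrier is the methyl member's in the gas phase and in the conductor-like model of acetonitrile.

How often such an estimate holds was counted on some computed cases of the class; for further cases it may hold less often.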